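Which bonds change in `COC(=O)[C:3]#[N+:8][N-:4]C.[CH:5]#[CH:2]>>COC(=O)[c:3]1[n:8][n:4](C)[cH:2][cH:5]1`, and how high is the barrier of this step?

Start with the bonds that have to be made: C3-C5 and N4-C2. None has to be broken outright; every pair of atoms bonded in the partners stays bonded in the product. Three bonds change their order as well: C3-N8, N8-N4 and C5-C2. Let us read them off the structures one at a time.

Take `C[N-:4][N+:8]#[C:3]C(=O)OC`, a nitrile imine. Its reacting part is a chain of three atoms. C3 carries the methyl ester group and is drawn with a triple bond to N8. N8 bears a formal positive charge and is joined by a single bond to N4. N4 bears a formal negative charge and carries a methyl group. The two ends of that chain are C3 and N4, and these are the atoms that take up the new bonds.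

Now `[CH:5]#[CH:2]`, which is acetylene, with C5 and C2 joined by a triple bond and one hydrogen on each carbon. Its two carbons are alike as drawn, so either can meet either end of the chain and the product is the same molecule.

C3 binds C5 and N4 binds C2 in the same step, and the two partners close up into `COC(=O)[c:3]1[cH:5][cH:2][n:4](C)[n:8]1`. Walk round that product: C3, N8, N4, C2, C5 and back to C3, a ring of five atoms with no formal charges left. C3-N8 and C5-C2, both triple in the drawings of the partners, are ring bonds here, and so is N8-N4. The ester group stays on C3, the methyl group stays on N4, and C2 and C5 each keep their hydrogen. Nothing leaves and no hydrogen moves.

At the saddle point the reacting atoms form a ring of five atoms. That leaves the height of this saddle point.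

No structure was relaxed in a solvent: each number there rests on single points at the gas-phase geometries and is set against the gas phase; energies are electronic, at B3LYP-D3(BJ)/def2-SVP, the barrier counted from the complex of the two partners; 0.5 kcal/mol or less counts as about the same. The step has a barrier of 7.1 kcal/mol in the gas phase. For acetonitrile, the conductor-like model raises the barrier by 1.1 kcal/mol; SMD raises it by 1.1 kcal/mol. For toluene, the conductor-like model raises the barrier by 0.7 kcal/mol; SMD raises it by 0.5 kcal/mol: the second counts as about the same as in the gas phase. Between the two solvents in the conductor-like model the barrier differs by 0.4 kcal/mol, which counts as about the same. The charges are IAO charges. The labelled atoms are C3, N8 and N4 of the chain and C5 and C2 of the alkyne, where C3-C5 and N4-C2 form and C3-N8, N8-N4 and C5-C2 go down in bond order. The labelled atoms bear 0.15 e less charge, whatever its sign, at the transition state than at the reactant end of the path. Take the 7,221 steps computed alike whose labelled atoms bear over 0.10 e less charge, signs aside, at the transition state: in every 100 of them acetonitrile in the conductor-like model lowers the barrier in 31, leaves it about the same in 37 and raises it in 32; this step is among the 32 with the higher barrier; in SMD acetonitrile raises this step's barrier.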